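`N/[C:9](=[N:2]/O)[CH2:4]O`

Let us put the bonds on the board: C4-N2 forms and C4-C9 breaks, and these are the only two connections that change. Written out, the step is `N/[C:9](=[N:2]/O)[CH2:4]O>>[NH2+]=[C-:9][N:2](O)[CH2:4]O`.

In the reactant `N/[C:9](=[N:2]/O)[CH2:4]O`, C9 carries an amino group, is doubly bonded to N2, and holds the hydroxymethyl carbon C4. N2 bears a hydroxyl group. In the product `[NH2+]=[C-:9][N:2](O)[CH2:4]O`, the hydroxymethyl group sits on N2, which keeps its hydroxyl group and is now singly bonded to C9. C9 is left with two neighbours, N2 and the former amino nitrogen. As drawn, it has a formal negative charge, and the nitrogen doubly bonded to it has a formal positive one. So the carbon C4 shifts from C9 to the adjacent atom N2, taking its own hydroxyl group along.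

What do we want to know? How high is the saddle point for this shift above the reactant minimum? What does the product cost relative to the reactant? And what do the other levels give for the same quantities, as single points on the structures that were optimised at the geometry's own level?

Before any energy goes on the board, we fix the convention: the level is B3LYP-D3(BJ)/def2-SVP in the gas phase and the energies are given in electronic energy, unless something else is named; a barrier is counted from the minimum at the reactant end of the path.

Now the barriers, level by level: with the saddle point and the minima on both sides kept as optimised at B3LYP-D3(BJ)/def2-SVP, the barrier in electronic energy above the minimum at the reactant end of the path in the gas phase comes to 81.8 kcal/mol at B3LYP-D3(BJ)/def2-SVP, 82.8 kcal/mol at M06-2X/def2-TZVP and 81.9 kcal/mol at ωB97M-V/def2-TZVP.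

Next we turn to the two ends of the path. At the geometry's own level we write down a reaction energy in electronic energy between the minima at the two ends of the path at B3LYP-D3(BJ)/def2-SVP in the gas phase that comes to 30.2 kcal/mol. The second level on our list yields a reaction energy in electronic energy between the minima at the two ends of the path at M06-2X/def2-TZVP//B3LYP-D3(BJ)/def2-SVP in the gas phase that comes to 29.8 kcal/mol. For the third, the entry is a reaction energy in electronic energy between the minima at the two ends of the path at ωB97M-V/def2-TZVP//B3LYP-D3(BJ)/def2-SVP in the gas phase that comes to 30.1 kcal/mol.

That leaves the shifts of the barrier against the geometry's own level, in the same order of levels. For the second level, set against B3LYP-D3(BJ)/def2-SVP, M06-2X/def2-TZVP//B3LYP-D3(BJ)/def2-SVP moves the barrier, counted from the minimum at the reactant end of the path, by 1.0 kcal/mol, which counts as about the same, both in electronic energy in the gas phase. For the third, set against B3LYP-D3(BJ)/def2-SVP, ωB97M-V/def2-TZVP//B3LYP-D3(BJ)/def2-SVP moves the barrier, counted from the minimum at the reactant end of the path, by 0.1 kcal/mol, which counts as about the same, both in electronic energy in the gas phase.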